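Let us put the molecule on the board and begin at the reactant end of the path, with the ring closed and every bond as drawn. The whole step reads `O=Cc1cccc([C:3]2=[CH:8][C:1](=[O:9])[C:4](=[O:2])[O:6]2)c1>>O=Cc1cccc([C:3]([CH:8]=[C:1]=[O:9])=[O:6])c1.[C-:4]#[O+:2]`. The step drawn here, read from left to right, is a loss of carbon monoxide from a furan-2,3-dione to an alpha-oxoketene.

We read the left side atom by atom. The ring has five atoms: C3, C8, C1, C4 and O6. C3 carries a benzene ring with an aldehyde group in the meta position, and that group stays as it is on both sides of the arrow. C3 and C8 share the double bond of the ring, and C8 carries the one ring hydrogen. C1 carries O9 as a carbonyl oxygen, C4 carries O2 in the same way, and C1 and C4 are joined to each other. O6 closes the ring between C4 and C3.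

Now the right side. The ring is gone. C4 and O2 have become carbon monoxide, and what remains is an open chain: the ketone carbon C3 with O6 on it, then C8, then C1 with O9 on it as the ketene unit. Two bonds break, then: O6-C4 and C4-C1. Both belong to C4, which is how that carbon gets out of the ring. The other changes we can read off the drawing lie between atoms that stay bonded. O6-C3 rises to a double bond. C8-C3 drops to a single bond. C1-C8 rises to a double bond. C4-O2 goes from a double bond to the triple bond of carbon monoxide.

That leaves us with questions for the calculation. Where on the path does the transition state lie? How high is the barrier? And do the two breaking bonds change together, or one after the other?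

We fix our terms now. What follows is electronic energy at B3LYP-D3(BJ)/def2-SVP in the gas phase wherever nothing else is named, with each barrier counted from the minimum at the reactant end of the path. By bond order is meant the Wiberg bond order in the IAO basis, by charge the IAO charge.

We walk from the reactant end with our eyes on C4 and the two ring bonds it has to lose. Here is that carbon on the climb. 26% into the stretch of the path in which the bonds change, the electronic energy at B3LYP-D3(BJ)/def2-SVP in the gas phase stands at 21.6 kcal/mol above the minimum at the reactant end of the path; O6-C4 is 1.83 Å long (bond order 0.49), C4-C1 is 1.78 Å long (0.67).

We stay with the same two bonds and go on up to the top of the climb. Where is it? The transition state comes at 48% of the stretch of the path in which the bonds change, and judged by how far the bond changes have come, the transition state is late. How high is it? The path has a barrier in electronic energy above the minimum at the reactant end of the path at B3LYP-D3(BJ)/def2-SVP in the gas phase that comes to 27.5 kcal/mol, and beside it stands a barrier in electronic energy above the minimum at the reactant end of the path at ωB97M-V/def2-TZVP//B3LYP-D3(BJ)/def2-SVP in the gas phase that comes to 27.5 kcal/mol.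

Past the top we keep our eyes on the same carbon and on the two atoms it is parting from, O6 and C1. 74% into the stretch of the path in which the bonds change, the electronic energy at B3LYP-D3(BJ)/def2-SVP in the gas phase stands at 25.0 kcal/mol above the minimum at the reactant end of the path; O6-C4 is 2.30 Å long (bond order 0.12), C4-C1 is 2.40 Å long (0.13). At 74% of that stretch the path is not yet at its end: the energy there lies 7.1 kcal/mol above the minimum at the product end of the path. The calculation finds a reaction energy in electronic energy between the minima at the two ends of the path at B3LYP-D3(BJ)/def2-SVP in the gas phase that comes to 17.9 kcal/mol.

And do the two breaking bonds go together, or one after the other? Along the path the bonds change in one stage. O6-C4 reaches half of its change at 26% of the stretch of the path in which the bonds change, and C4-C1 reaches half of its change at 43% of that stretch. Along the path C4-C1 lags behind O6-C4.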